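`C[C:1]([CH:9]=[CH2:3])=[CH2:6].C/[N:5]=[CH:7]/C1OCCO1`

One group changes between these two reactions: C7 carries a 1,3-dioxolan-2-yl ring in one and a 4-pyridyl ring in the other. Both use the same diene, `C=CC(=C)C`, and the two partners are `C/N=C/C1OCCO1` and `C/N=C/c1ccncc1`. Drawn with atom labels, the reactions are `C[C:1]([CH:9]=[CH2:3])=[CH2:6].C/[N:5]=[CH:7]/C1OCCO1>>C[C:1]1=[CH:9][CH2:3][C@H:7](C2OCCO2)[N:5](C)[CH2:6]1` and `C[C:1]([CH:9]=[CH2:3])=[CH2:6].C/[N:5]=[CH:7]/c1ccncc1>>C[C:1]1=[CH:9][CH2:3][C@H:7](c2ccncc2)[N:5](C)[CH2:6]1`.

Read the labels across the arrow. C3 of the diene bonds to C7, C6 of the diene bonds to N5, and a six-membered ring closes through C1, C9, C3, C7, N5 and C6. C3-C7 and C6-N5 are the two new bonds. C7-N5, C3-C9 and C1-C6 each drop to a single bond, and C9-C1 rises to a double bond. The changed group sits directly on C7, an atom that gains a bond in this step. N5, the atom bonded to C7, gains a bond too.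

Two things are open for a chemist planning this. How high is the barrier with each group? And where does the change show up at the transition state: in the bond at C7, in the bond at N5, or in both?

Energies are given in electronic energy at ωB97M-V/def2-TZVP//B3LYP-D3(BJ)/def2-SVP in the gas phase and a barrier is counted from the separated molecules, unless something else is named. In the calculation, going from the 1,3-dioxolan-2-yl member to the 4-pyridyl member raises the barrier in electronic energy above the separated molecules at ωB97M-V/def2-TZVP//B3LYP-D3(BJ)/def2-SVP in the gas phase by 1.2 kcal/mol, from 22.8 kcal/mol to 24.0 kcal/mol.

Now the transition states. For both members the reacting atoms form a ring of six atoms, exo in shape. For what follows, the bond orders are of Wiberg's kind, in the IAO basis and the charges are IAO charges, at B3LYP-D3(BJ)/def2-SVP. The group stands on C7. The bond to ask about next is C3-C7. How far has it come? The share of its change in bond order that C3-C7 has made at the transition state of the 1,3-dioxolan-2-yl member, 36%, is larger than that at the transition state of the 4-pyridyl member, 20%. Then the bond at the other end of the ring: how far has C6-N5 come? The share of its change in bond order that C6-N5 has made at the transition state of the 4-pyridyl member, 54%, is larger than that at the transition state of the 1,3-dioxolan-2-yl member, 41%. Looking at the 4-pyridyl member on its own, C6-N5 is further along than C3-C7 at the transition state of the 4-pyridyl member. Where on the path does the transition state stand? Here the transition state is early in both members.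

What charge does the nitrogen carry as it takes on its new bond? The charge on N5 at the transition state of the 4-pyridyl member, -0.19 e, is more positive than that at the transition state of the 1,3-dioxolan-2-yl member, -0.26 e. At the diene end of that bond the calculation has C6 with a charge of -0.19 e at the transition state of the 1,3-dioxolan-2-yl member beside C6 with a charge of -0.17 e at the transition state of the 4-pyridyl member. For the two atoms of the other new bond, the two members are about the same in the charge on C3 and the charge on C7, all at the transition state.

Where does the step end? The reaction energy in electronic energy between the separate, relaxed molecules of the two sides at ωB97M-V/def2-TZVP//B3LYP-D3(BJ)/def2-SVP in the gas phase for the 1,3-dioxolan-2-yl member, -35.1 kcal/mol, is lower than that for the 4-pyridyl member, -33.3 kcal/mol. The method used for the geometries gives barriers of its own, and the barrier in electronic energy above the separated molecules at B3LYP-D3(BJ)/def2-SVP in the gas phase for the 1,3-dioxolan-2-yl member, 14.5 kcal/mol, is lower than that for the 4-pyridyl member, 16.4 kcal/mol.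

Does the barrier go along with the share of its change in bond order that C6-N5 has made at the transition state?

In this pair the lower barrier in electronic energy above the separated molecules at ωB97M-V/def2-TZVP//B3LYP-D3(BJ)/def2-SVP in the gas phase goes with the smaller share of its change in bond order that C6-N5 has made at the transition state.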